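`C[c:2]1[cH:9][cH:5]c(=O)o[cH:1]1.FC(F)(F)[C:7]#[CH:8]>>C[C:2]1=[CH:9][C@@H:5]2C(=O)O[C@H:1]1[CH:8]=[C:7]2C(F)(F)F`

`C[c:2]1[cH:9][cH:5]c(=O)o[cH:1]1.c1ccc([C:7]#[CH:8])nc1>>C[C:2]1=[CH:9][C@H:5]2C(=O)O[C@@H:1]1[CH:8]=[C:7]2c1ccccn1`

The two reactions shown share their class: either one, taken from left to right as drawn, is a Diels-Alder reaction of a 2-pyrone with an alkyne.

The two reactions differ at one position, the group on C7: the trifluoromethyl member carries a carbon with three fluorines there, and the 2-pyridyl member carries a pyridine ring, bonded through the ring carbon next to its nitrogen. The left-hand side of each reaction holds two separate molecules. One is the pyrone, with a methyl group on C2 and with C1 and C5 as the ring carbons that flank the lactone group. The other is the alkyne, whose triple bond joins C7 to C8, with a hydrogen on C8. The right-hand side holds one molecule, a bridged bicyclic lactone. Two bonds are new there, C5-C7 and C1-C8, each joining a pyrone carbon to an alkyne carbon, and a carbocycle closes through C1, C2, C9, C5, C7 and C8. No connection between two atoms is gone, but several bonds change their drawn multiplicity. C7-C8 is a triple bond on the left-hand side and a double bond on the right-hand side. C9-C2 rises to a double bond, and C5-C9 and C2-C1 each drop to a single bond. The changed group sits directly on C7, an atom whose bonds change: on an alkyne carbon on the left-hand side, and on an alkene carbon of the carbocycle on the right-hand side, where C7 is bonded to C5 and C8. C1 is one atom further off, bonded to C8.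

Gas phase and electronic energy are common to the four reaction energies; which member has the lower, that is the more negative, reaction energy is said only for differences above 1.0 kcal/mol; the same structures, those optimised at B3LYP-D3(BJ)/def2-SVP, are used at both levels; right-hand side less left-hand side, taken between the separate, relaxed molecules of the two sides: that is either member's reaction energy.

For the reaction energy at B3LYP-D3(BJ)/def2-SVP the calculation returns -45.9 kcal/mol for the trifluoromethyl member and -42.7 kcal/mol for the 2-pyridyl member; the difference comes to 3.2 kcal/mol, and the lower value belongs to the trifluoromethyl member.

At ωB97M-V/def2-TZVP, -47.7 kcal/mol is computed as the reaction energy of the trifluoromethyl member, -44.0 kcal/mol as that of the 2-pyridyl member; the two differ by 3.7 kcal/mol, with the trifluoromethyl member the lower.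

The difference, the 2-pyridyl member's reaction energy less the trifluoromethyl member's, is what a formal exchange would cost or give: the 2-pyridyl member's reaction forwards together with the trifluoromethyl member's backwards.

Putting ωB97M-V/def2-TZVP in place of B3LYP-D3(BJ)/def2-SVP shifts the trifluoromethyl member's reaction energy by -1.8 kcal/mol and the 2-pyridyl member's by -1.3 kcal/mol; with its sign, the difference is +3.2 kcal/mol before and +3.7 kcal/mol after the change, 0.5 kcal/mol apart.

From 320 reactions of this class 550 pairs were formed and counted: a reaction energy shifts by 2.0 kcal/mol in the median, a difference by 0.4 kcal/mol (sizes only); eight in ten differences change by 0.9 kcal/mol at most; 430 pairs can be ranked at B3LYP-D3(BJ)/def2-SVP, and at ωB97M-V/def2-TZVP the ranking is unchanged in 405, reversed in none and lost, as too close, in 25; this pair was itself counted for the class.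

Given a further pair from this class, take the difference as it stands at B3LYP-D3(BJ)/def2-SVP and use that value at ωB97M-V/def2-TZVP: eight pairs out of ten stay within 0.9 kcal/mol; in 405 of the 430 ranked pairs the lower member stays the same; single reaction energies are shifted at least twice as much, 2.0 kcal/mol against 0.4 kcal/mol in the median; whether either level is right in itself, these counts do not say.

For this pair the rule is off by 0.5 kcal/mol, a miss within the 0.9 kcal/mol that covers eight pairs in ten; the ranking is the same both times: the trifluoromethyl member lies lower at B3LYP-D3(BJ)/def2-SVP and at ωB97M-V/def2-TZVP.

How often such an estimate holds was counted on some computed cases of the class; for further cases it may hold less often.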